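Which bonds have to change in `CN(C)C(=O)[C:5]1=[CH:3][CH:4]=[CH:6][C@@H:2]1[SiH:9](C)C>>CN(C)C(=O)[C:5]1=[CH:2][C@@H:6]([SiH:9](C)C)[CH:4]=[CH:3]1`? Si9-C2 breaks and Si9-C6 forms: the silicon atom changes its ring carbon. The ring has five atoms on both sides of the arrow, and the dimethylamide group stays on C5. In the product the silicon sits on C6, which has no bond to C5.

What else must be checked in the drawing? The double bonds. In the reactant C5 and C3 share one, and C4 and C6 share the other. On the product side C2-C5 rises to a double bond and C4-C3 rises to a double bond, while C6-C4 drops to a single bond and C3-C5 drops to a single bond.

The step drawn here, read from left to right, is a [1,5]-sigmatropic shift of a silyl group around a cyclopentadiene ring.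

Three things stay unknown from the drawing alone. How high is the saddle point between the two ends? Does that height stay put when another method is applied to the same geometries? And where does the step end in energy?

A barrier needs its terms fixed. Here, the level is ωB97M-V/def2-TZVP//B3LYP-D3(BJ)/def2-SVP in the gas phase and the energies are given in electronic energy, unless something else is named; a barrier is counted from the reactant at its lowest located minimum. The climb to the saddle point is a barrier in electronic energy above the reactant at its lowest located minimum at ωB97M-V/def2-TZVP//B3LYP-D3(BJ)/def2-SVP in the gas phase that comes to 13.2 kcal/mol.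

One figure from one method leaves the second question open. What do the same structures give with the other methods? The barrier in electronic energy above the reactant at its lowest located minimum in the gas phase, always with the saddle point and the minima on both sides as optimised at B3LYP-D3(BJ)/def2-SVP, comes to 15.5 kcal/mol at B3LYP-D3(BJ)/def2-SVP, 15.3 kcal/mol at B3LYP/6-31G(d), 14.6 kcal/mol at ωB97X-D/6-311+G(d,p), 15.0 kcal/mol at ωB97X-D/def2-SVP and 13.2 kcal/mol at ωB97M-V/def2-TZVP.

Each shift needs a stated reference, and the reference here is the method that produced the geometries. Set against B3LYP-D3(BJ)/def2-SVP, B3LYP/6-31G(d)//B3LYP-D3(BJ)/def2-SVP moves the barrier, counted from the reactant at its lowest located minimum, by 0.2 kcal/mol, which counts as about the same, both in electronic energy in the gas phase. In the same comparison, set against B3LYP-D3(BJ)/def2-SVP, ωB97X-D/def2-SVP//B3LYP-D3(BJ)/def2-SVP moves the barrier, counted from the reactant at its lowest located minimum, by 0.5 kcal/mol, which counts as about the same, both in electronic energy in the gas phase. Last comes the third method of this kind: set against B3LYP-D3(BJ)/def2-SVP, ωB97X-D/6-311+G(d,p)//B3LYP-D3(BJ)/def2-SVP moves the barrier, counted from the reactant at its lowest located minimum, by 0.9 kcal/mol, which counts as about the same, both in electronic energy in the gas phase.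

That leaves the third question, the energy of the end point. The step carries a reaction energy of 1.6 kcal/mol in electronic energy between the minima at the two ends of the path at ωB97M-V/def2-TZVP//B3LYP-D3(BJ)/def2-SVP in the gas phase. The path also shows a reaction energy of 3.0 kcal/mol in electronic energy between the minima at the two ends of the path at B3LYP-D3(BJ)/def2-SVP in the gas phase.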